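I look at the drawing and take it atom by atom: `C/[C:3](=[CH:6]/[CH-:9][N+:2](c1ccccc1)=[CH2:8])[CH3:1]>>C[C:3](/[CH:6]=[CH:9]\[N:2](c1ccccc1)[CH3:8])=[CH2:1]`. N2 carries a phenyl group and the plus charge. N2 is double-bonded to C8, a methylene end with two hydrogens. N2 is also joined to C9, which carries the minus charge. C9 is joined to C6, and C6 is double-bonded to C3. C3 holds two methyl groups. C1 is one of them, and C1 carries H1. On the right side, the former H1 stands on C8, and C8 is now a methyl group on N2.

The step drawn here, read from left to right, is a [1,6] shift of hydrogen from a methyl group, cis to the dipole on the far carbon of the vinyl group, to the methylene end of a vinyl azomethine ylide, giving an N-methyl-1-aminodiene.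

I read the changes off the two sides. H1-C1 breaks. H1-C8 forms. C1-C3 rises to a double bond. C3-C6 drops to a single bond. C6-C9 rises to a double bond. N2-C8 drops to a single bond. The formal charges on N2 and C9 are gone on the right side. That settles what moves.

Now I ask what is open. How high is the saddle point? Which kind of energy do I quote? Does the number move when I go from one kind to the next? From where do I count it?

I fix my convention before I touch an energy. What follows is electronic energy at ωB97M-V/def2-TZVP on geometries from B3LYP-D3(BJ)/def2-SVP in the gas phase, with each barrier counted from the reactant at its lowest located minimum, wherever nothing else is named.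

I begin with the bare electronic energy, and the step has a barrier that comes to 8.4 kcal/mol in electronic energy above the reactant at its lowest located minimum at ωB97M-V/def2-TZVP//B3LYP-D3(BJ)/def2-SVP in the gas phase.

Zero-point energy is my next stop, and here the step has a barrier that comes to 6.9 kcal/mol in electronic energy with zero-point energy above the reactant at its lowest located minimum at ωB97M-V/def2-TZVP//B3LYP-D3(BJ)/def2-SVP in the gas phase. Going from electronic energy to electronic energy with zero-point energy at B3LYP-D3(BJ)/def2-SVP in the gas phase lowers the barrier, counted from the reactant at its lowest located minimum, by 1.5 kcal/mol.

The enthalpy of activation is the heat content of the transition state minus that of the reactant, taken at constant pressure. I write down a barrier that comes to 6.0 kcal/mol in enthalpy above the reactant at its lowest located minimum at ωB97M-V/def2-TZVP//B3LYP-D3(BJ)/def2-SVP in the gas phase. Going from electronic energy to enthalpy at B3LYP-D3(BJ)/def2-SVP in the gas phase lowers the barrier, counted from the reactant at its lowest located minimum, by 2.4 kcal/mol.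

I move on to free energy and find a barrier that comes to 8.2 kcal/mol in free energy (harmonic, 1 atm) above the reactant at its lowest located minimum at ωB97M-V/def2-TZVP//B3LYP-D3(BJ)/def2-SVP in the gas phase. Going from electronic energy to free energy (harmonic, 1 atm) at B3LYP-D3(BJ)/def2-SVP in the gas phase moves the barrier, counted from the reactant at its lowest located minimum, by 0.2 kcal/mol: the two values count as about the same.

I switch the standard state and find a barrier that comes to 8.2 kcal/mol in free energy (harmonic, 1 M) above the reactant at its lowest located minimum at ωB97M-V/def2-TZVP//B3LYP-D3(BJ)/def2-SVP in the gas phase. Going from electronic energy to free energy (harmonic, 1 M) at B3LYP-D3(BJ)/def2-SVP in the gas phase moves the barrier, counted from the reactant at its lowest located minimum, by 0.2 kcal/mol: the two values count as about the same.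

Now I turn to the low modes, and the step has a barrier that comes to 7.8 kcal/mol in free energy (low modes after Grimme, 1 atm) above the reactant at its lowest located minimum at ωB97M-V/def2-TZVP//B3LYP-D3(BJ)/def2-SVP in the gas phase. Going from electronic energy to free energy (low modes after Grimme, 1 atm) at B3LYP-D3(BJ)/def2-SVP in the gas phase moves the barrier, counted from the reactant at its lowest located minimum, by 0.6 kcal/mol: the two values count as about the same.

I switch the standard state once more and write down a barrier that comes to 7.8 kcal/mol in free energy (low modes after Grimme, 1 M) above the reactant at its lowest located minimum at ωB97M-V/def2-TZVP//B3LYP-D3(BJ)/def2-SVP in the gas phase. Going from electronic energy to free energy (low modes after Grimme, 1 M) at B3LYP-D3(BJ)/def2-SVP in the gas phase moves the barrier, counted from the reactant at its lowest located minimum, by 0.6 kcal/mol: the two values count as about the same.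

That leaves the starting point of the count. The path has a minimum of its own at the reactant end. Counted from there, the step has a barrier that comes to 5.6 kcal/mol in electronic energy above the minimum at the reactant end of the path at ωB97M-V/def2-TZVP//B3LYP-D3(BJ)/def2-SVP in the gas phase.

Where does the step lead? It has a reaction energy that comes to -30.0 kcal/mol in electronic energy between the minima at the two ends of the path at ωB97M-V/def2-TZVP//B3LYP-D3(BJ)/def2-SVP in the gas phase. It also has a reaction energy that comes to -25.6 kcal/mol in electronic energy between the minima at the two ends of the path at B3LYP-D3(BJ)/def2-SVP in the gas phase.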